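Let me begin with what the forecaster had: the structures, the bonds that change, the level and the medium. It had no number of the calculation.

I write the reaction down: `c1c(ccc(F)c1)CC1CC[N:5](CC1)CCC#Cc1c[nH]cn1.c1(ccc(cc1)F)[CH2:6][Br:7]>>Fc1ccc(C[C@H]2CC[N@@+:5](CCC#Cc3c[nH]cn3)([CH2:6]c3ccc(F)cc3)CC2)cc1.[Br-:7]`. I call the molecule on the left the substrate and the one beside it the fluorobenzyl bromide. N5 carries three carbon groups and no hydrogen. C6 is a methylene group between a fluorophenyl ring and Br7. N5-C6 forms and C6-Br7 breaks. In the product N5 bears a positive charge and Br7 is a bromide anion. The change drawn is a halide displacement at carbon by a tertiary amine.

I follow the forecaster now. The forecaster pictured the lone pair of N5 attacking C6 from the back. The forecaster reasoned that two neutral molecules would have to build a strong dipole with no outside help. It reasoned that this would push the transition state late. Br7 should stand far out and carry much of a negative charge. C6-Br7 should be stretched well beyond its normal length. N5-C6 should be fairly advanced and clearly longer than a finished bond.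

Then the height. Several features should lower the barrier. The aryl ring on C6 should help through conjugation. Bromide should help as a good leaving group. The forecaster judged the ring nitrogen a fairly strong nucleophile. The forecaster reasoned that joining two molecules into one would cost free energy on top of the electronic barrier.

Now the calculation. The structures and energies were computed with OrbMol v2 (a neural network potential). The zero is the separated molecules, with gas-phase free energy (low modes after Grimme, 1 atm and 298 K), except where stated.

What does the calculation say of the height? It comes out as a barrier of 33.2 kcal/mol. The blind guess of 24.0 kcal/mol for the barrier proved 9.2 kcal/mol too low. The barrier rests on one initial conformer.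

Now the bonds themselves. GFN2-xTB provided the Wiberg bond orders and the charges. I read a bond order of 0.36 for N5-C6 at the transition state and a bond order of 0.44 for C6-Br7. What about the charge on each molecule? The substrate has given up charge at the transition state, and the fluorobenzyl bromide has taken up charge at the saddle point.

I move on to the geometry. I begin it with N5-C6-Br7 at 159° at the saddle. I take the bond that forms. There I find N5-C6 at 2.00 Å at the saddle. The forecast of 2.05 Å for N5-C6 lay 0.05 Å too long. Beside that I set N5-C6 measuring 1.53 Å in the path's last minimum.

I turn to the bond that breaks. Here I begin with a C6-Br7 distance of 1.97 Å at the path's start. Against that stands C6-Br7 measuring 2.58 Å at the saddle. The forecast of 2.55 Å for C6-Br7 was 0.03 Å too short. The potential stands in for ωB97M-V in def2-TZVPD.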